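`[Rh+2:1]<-1<-2<-3<-4([O:2]C(=[O:3])C(C)(C)C)(<-[n:6]5c(-c6c([C@H]7COCCC7)n[nH][cH:5]6)ccnc5NC(C)C)<-[cH]5[cH]4[cH]1[cH]2[cH-]53`

The organic partner is a pyrimidine holding the metal Rh1 through its ring nitrogen N6, with an isopropylamino group on one neighbouring carbon and a pyrazole on the other. That pyrazole carries a tetrahydropyran ring and, at C5, beside the ring nitrogen that bears hydrogen, the atom H5. Here is the step:

`[Rh+2:1]<-1<-2<-3<-4([O:2]C(=[O:3])C(C)(C)C)(<-[n:6]5c(-c6c([C@H]7COCCC7)n[nH][cH:5]6)ccnc5NC(C)C)<-[cH]5[cH]4[cH]1[cH]2[cH-]53>>[Rh+2:1]<-1<-2<-3<-4<-5([c:5]6c(c([C@@H]7CCCOC7)n[nH]6)-c6ccnc(NC(C)C)[n:6]61)(<-[O:2]=C([OH:3])C(C)(C)C)<-[cH]1[cH]5[cH]2[cH-]4[cH]31`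

OrbMol v2 (a neural network potential) supplied the energies and coordinates. Arrows in the drawing mark ligand atoms that lend electrons to the metal, and arrows from neighbouring carbons stand for one side-on hold. At the start Rh1 carries cyclopentadienyl and pivalate. O2 and O3 are the two oxygens of that pivalate, with O2 on Rh1. The step is a carbon-hydrogen cleavage at rhodium in which a bound carboxylate takes the hydrogen. In the drawing Rh1-C5 and H5-O3 form while C5-H5 breaks. At the end, Rh1, C5, the pyrazole carbon beside it, the pyrimidine carbon attached there and N6 make a five-membered ring.

The drawing leaves some things open. What charge does the whole thing carry? The whole is a cation with one charge, treated without a counterion. Which form of the pivalate counts as the zero? The start is the form with one arm of the carboxylate free, and the cost of getting there from the chelate is left out. Is C5 already in reach of the metal before anything moves? At the start C5 touches Rh1, though the drawing shows no bond. Rh1-C5 runs from 2.50 Å at the start to 2.19 Å in the transition state and to 2.00 Å at the end.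

How far has H5 travelled at the saddle point? C5-H5 goes from 1.08 Å at the start to 1.28 Å in the transition state. At the transition state H5-O3 is 1.36 Å, at the end 0.98 Å. Does H5 cross in a straight line between C5 and O3? The angle C5-H5-O3 measures 172° at the saddle point. Does the pivalate stay on Rh1 through O2 the whole way? Rh1-O2 comes to 2.07 Å in the transition state, against 2.03 Å at the start and 2.13 Å at the end. What do the angles at the metal look like? At the transition state the angle N6-Rh1-C5 is 77°, at the end 77°, and the angle O2-Rh1-C5 is 98° at the saddle point.

OrbMol v2 was fitted to ωB97M-V/def2-TZVPD; a small network taught at this level on similar steps corrected its electronic energies. Now the energies, in order along the path. Gas-phase electronic energy is meant, measured from the first minimum. The path crosses a saddle point 7.3 kcal/mol above the start. A single initial conformer lies behind the barrier. Is the step downhill overall? The second minimum sits 11.5 kcal/mol below the first. That leaves a barrier that comes to 18.8 kcal/mol for the way back. Zero-point energy is not part of the electronic energies, and a hydrogen moves in this step.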